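The bonds to be made and broken stand in the drawn reaction `CCOC(=O)c1ccc(/[N:8]=[C:9](\C)[N:6]=[N+:5]=[N-:7])cc1>>CCOC(=O)c1ccc(-[n:8]2[c:9](C)[n:6][n:5][n:7]2)cc1`.

The step drawn here, read from left to right, is an azide-tetrazole ring closure.

One bond has to be made, N8-N7, and none has to be broken. The reactant carries a para-disubstituted benzene ring: one ring carbon bears an ethyl ester group, and the carbon opposite it bears N8. N8 is joined by a double bond to C9, and C9 carries a methyl group and N6. N6 opens the azide group, with a double bond from N6 to N5 and another from N5 to N7. N5 bears a formal positive charge and the terminal N7 a formal negative one. The chain N8, C9, N6, N5, N7 counts five atoms, and its two ends are N8 and N7. The new bond N8-N7 joins these ends and closes a five-membered ring of four nitrogens and one carbon. N8 then has three single bonds, to the benzene ring, to C9 and to N7, and C9 bears the methyl group between N8 and N6. In a Kekulé drawing of the product, N8-C9 and N6-N5 drop to single bonds and C9-N6 rises to a double bond. The product carries no formal charge on any atom.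

A solvent model enters by single points alone, on the geometries optimised in the gas phase; the zero of every barrier is the reactant at its lowest located minimum; barriers are told in electronic energy, at B3LYP-D3(BJ)/def2-SVP.

For this step a barrier of 14.6 kcal/mol in the gas phase stands beside one of 14.4 kcal/mol in a conductor-like polarizable continuum model of toluene, a shift of -0.2 kcal/mol with the change of medium.

Among the steps counted for the class, 414 in all, the same change of medium shifts the barrier by -0.6 kcal/mol in the median, and by -0.9 kcal/mol to -0.2 kcal/mol in eight of ten; this step is one of the counted; it lies at the upper edge of that span.

For a further step that belongs to this class, to get the barrier in the conductor-like model of toluene, take 0.6 kcal/mol off the one in the gas phase; the margin on that is 0.4 kcal/mol (so far does the span reach from its median); the margin speaks of the shift alone and leaves open whether the continuum model is right; with 0.4 kcal/mol of margin on 0.6 kcal/mol, eight cases of ten share the sign of the shift, while its size runs from -0.9 kcal/mol to -0.2 kcal/mol.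

With this step's own numbers the rule reads 14.6 kcal/mol less 0.6 kcal/mol, or 14.0 kcal/mol; the calculation in the conductor-like model of toluene gives 14.4 kcal/mol; the gap, 0.4 kcal/mol, lies inside the margin; had nothing been taken off, only 0.2 kcal/mol would lie between the two: this step is served better without the rule.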